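`FC(F)C[C:8]#[CH:3].Cl[B:7](Cl)[Cl:5]>>FC(F)C/[C:8](=[CH:3]/[B:7](Cl)Cl)[Cl:5]`

`FC[C:8]#[CH:3].Cl[B:7](Cl)[Cl:5]>>FC/[C:8](=[CH:3]/[B:7](Cl)Cl)[Cl:5]`

The two reactions drawn here belong to one class: read from left to right, each is a haloboration of an alkyne, boron and the halogen adding to one side over four centres.

Same in both: the boron partner `Cl[B:7](Cl)[Cl:5]`, with three chlorines on B7, and a terminal alkyne whose triple bond joins C3, the end carbon carrying hydrogen, to C8, the inner carbon. C8 carries a methylene carbon in both as well. The alkyne of the difluoromethyl member is `C#CCC(F)F`, that of the fluoro member `C#CCF`.

The bond changes are the same for both reactions. C3-B7 forms and C8-Cl5 forms, while B7-Cl5 breaks: of the three chlorines, Cl5 ends up on C8. C3-C8 is a triple bond on the left and a double bond on the right.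

Now the one change. The methylene carbon carries a difluoromethyl group in the difluoromethyl member and a fluorine atom in the fluoro member. That group stands on neither C3 nor C8. It sits on the neighbour of C8, and no bond to it forms or breaks.

Products: `FC(F)C/[C:8]([Cl:5])=[CH:3]/[B:7](Cl)Cl` for the difluoromethyl member, `FC/[C:8]([Cl:5])=[CH:3]/[B:7](Cl)Cl` for the fluoro member. Each is an alkene with Cl5 and the methylene carbon on C8, and hydrogen and a dichloroboryl group on C3.

All barriers here are electronic energies from one level, B3LYP-D3(BJ)/def2-SVP; at 1.0 kcal/mol or less a gap counts as too close to call; the energies in both media rest on the geometries optimised in the gas phase; the two barriers have the same kind of zero: the separated molecules.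

In the gas phase the calculation gives 9.8 kcal/mol for the difluoromethyl member and 13.9 kcal/mol for the fluoro member: the difluoromethyl member has the lower barrier, by 4.1 kcal/mol.

The difluoromethyl member comes to a barrier of 7.2 kcal/mol in a conductor-like polarizable continuum model of toluene, the fluoro member to one of 12.5 kcal/mol; the gap is 5.3 kcal/mol, and the lower barrier is the difluoromethyl member's.

The barriers move by -2.6 kcal/mol for the difluoromethyl member and by -1.4 kcal/mol for the fluoro member between the gas phase and the conductor-like model of toluene; taken as the fluoro member's barrier less the difluoromethyl member's, the gap is +4.1 kcal/mol in the gas phase and +5.3 kcal/mol in the conductor-like model of toluene, a move of 1.2 kcal/mol.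

For the 50 pairs counted in this class, which 59 reactions make up, 1.9 kcal/mol is the median size of a barrier's move and 0.2 kcal/mol that of a gap's; eight of ten gaps move by 1.0 kcal/mol or less; of the 34 pairs whose gap is called in the gas phase, the order in the conductor-like model of toluene is the same in 32, the reverse in none and too close to call in 2; this pair is among those counted.

For a further pair of this class, the gap in the gas phase stands for the gap in the conductor-like model of toluene, give or take 1.0 kcal/mol in eight cases of ten; a barrier by itself moves by 1.9 kcal/mol in the median, at least twice as far as a gap (0.2 kcal/mol); none of these numbers says how accurate the continuum model is.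

Worked on this pair: a move of 1.2 kcal/mol, beyond the allowance of 1.0 kcal/mol; the pair's order holds: the difluoromethyl member has the lower barrier in the gas phase and in the conductor-like model of toluene.

How often such an estimate holds was counted on some computed cases of the class; for further cases it may hold less often.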